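`CCOC(C)(C)[C:5]#[CH:6].C[S:7][OH:8]>>CCOC(C)(C)/[CH:5]=[CH:6]/[S@@:7](C)=[O:8]`

`CC(C)(c1cccc(Cl)c1)[C:5]#[CH:6].C[S:7][OH:8]>>CC(C)(c1cccc(Cl)c1)/[CH:5]=[CH:6]/[S@:7](C)=[O:8]`

The two reactions drawn here belong to one class: read from left to right, each is a syn addition of a sulfenic acid to an alkyne over five centres, giving the vinyl sulfoxide.

One group separates the two structures: the ethoxy member has an ethoxy group, bonded through its oxygen, at the spot where the 3-chlorophenyl member has a benzene ring, bonded through a ring carbon and with chlorine at the meta position. Each alkyne is terminal: C6 carries the alkyne hydrogen, and C5 is bonded to a saturated carbon that bears two methyl groups and the changed group. That carbon has no label and takes part in no bond change, so the changed group sits next to the reacting atom C5, on the neighbouring carbon, and is bonded to neither C5 nor C6.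

The partner in both reactions is a small sulfenic acid: S7 carries a methyl group and is bonded to O8, and O8 carries H8. Two bonds form, C5-H8 and C6-S7, and one breaks, O8-H8. C5-C6, triple in the alkyne, is a double bond in the product. The sulfur-oxygen bond, single in the acid, is drawn double in the product. Each product is a vinyl sulfoxide: S7 bears the methyl group, O8 and the alkene carbon C6, and C5 bears the former H8 and the carbon with the two methyl groups and the changed group.

Both kinds of energy are computed on one set of geometries, optimised at B3LYP-D3(BJ)/def2-SVP, with the harmonic frequencies from there; the level B3LYP-D3(BJ)/def2-SVP and the gas phase apply to every barrier here; two barriers that lie 1.0 kcal/mol or less apart count as too close to call; the two barriers have the same kind of zero: the separated molecules; for the free energies every molecule counts as an ideal gas at 1 atm and 298.15 K; the free energy, unlike the electronic energy, counts that two separate molecules give up free motion to reach one saddle point.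

The ethoxy member comes to a barrier of 6.9 kcal/mol in electronic energy, the 3-chlorophenyl member to one of 8.5 kcal/mol; the ethoxy member's is the lower by 1.6 kcal/mol.

In free energy the calculation gives 17.7 kcal/mol for the ethoxy member and 19.4 kcal/mol for the 3-chlorophenyl member; between the two lies a gap of 1.7 kcal/mol, the ethoxy member being the lower.

The barriers move by +10.8 kcal/mol for the ethoxy member and by +10.9 kcal/mol for the 3-chlorophenyl member between electronic energy and free energy; taken as the 3-chlorophenyl member's barrier less the ethoxy member's, the gap is +1.6 kcal/mol in electronic energy and +1.7 kcal/mol in free energy, a move of 0.1 kcal/mol.

Across 212 counted pairs of 169 reactions in this class, 10.8 kcal/mol is the median size of a barrier's move and 0.3 kcal/mol that of a gap's; eight of ten gaps move by 0.7 kcal/mol or less; among the 99 pairs with a called gap in electronic energy the order is the same in free energy for 86, the other way round for none and too close to call for 13; the count takes in this pair too.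

Where a further pair of the class comes in, the gap in free energy is usually found within 0.7 kcal/mol of the gap in electronic energy; a barrier by itself moves by 10.8 kcal/mol in the median, at least twice as far as a gap (0.3 kcal/mol); the 0.7 kcal/mol comes from the spread of the gaps' moves and says nothing of the error of the harmonic treatment.

The gap of this pair moves by 0.1 kcal/mol, which lies within the 0.7 kcal/mol that covers eight cases of ten; the order of the two holds, with the ethoxy member the lower in electronic energy as in free energy.

How often such an estimate holds was counted on some computed cases of the class; for further cases it may hold less often.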